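`[CH2:8]=[S+:3][O-:2].C[C:5](C)=[CH:1]c1cccnc1`

Start with what you can read off the drawing. The alkene has two doubly bonded carbons, C5 and C1. C5 carries two methyl groups. C1 carries one hydrogen and a pyridine ring, a six-membered ring whose nitrogen stands one carbon away from the ring carbon joined to C1. The other partner is a chain of three atoms: a methylene end, C8, doubly bonded to S3, and S3 singly bonded to O2. As drawn, S3 bears a formal plus charge and O2 a formal minus charge. Now you have the whole reaction in view: `[CH2:8]=[S+:3][O-:2].C[C:5](C)=[CH:1]c1cccnc1>>C[C:5]1(C)[CH2:8][S:3][O:2][C@@H:1]1c1cccnc1`.

What has to happen to get from left to right? Two bonds form: C8-C5 and O2-C1. So the methylene end of the chain attaches to the carbon with the two methyl groups, and the oxygen end attaches to the carbon with the pyridine ring. And the old double bonds? C8-S3 drops to a single bond, and C5-C1 drops to a single bond. The drawn product carries no formal charge on S3 or O2.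

Now walk round the product, `C[C:5]1(C)[CH2:8][S:3][O:2][C@@H:1]1c1cccnc1`: going from C5 to C8, to S3, to O2, to C1 and back to C5 makes a five-membered ring with sulfur and oxygen as neighbours. C5 keeps both methyl groups, and C1 keeps its hydrogen and its pyridine ring. C1 is now a stereocentre, drawn with one configuration. At the transition state the reacting atoms form a ring of five atoms, and its shape is exo. How high does that transition state stand?

Each number in a solvent rests on single points at the gas-phase geometries, in electronic energy at B3LYP-D3(BJ)/def2-SVP, and is set against the gas phase; the barrier is counted from the complex of the two partners; up to 0.5 kcal/mol counts as about the same. The calculation gives this step a barrier of 18.6 kcal/mol in the gas phase. In acetonitrile the conductor-like model lowers the barrier by 0.8 kcal/mol and SMD lowers it by 1.7 kcal/mol. In toluene the conductor-like model lowers the barrier by 0.4 kcal/mol and SMD lowers it by 0.8 kcal/mol: the first counts as about the same as in the gas phase. In the conductor-like model the barrier comes out about the same in acetonitrile and in toluene: 0.4 kcal/mol apart. By charge is meant the IAO charge. The labelled atoms are C8, S3 and O2 of the chain and C5 and C1 of the alkene; at them C8-C5 and O2-C1 form, while C8-S3 and C5-C1 drop to single bonds. The labelled atoms bear 0.49 e less charge, whatever its sign, at the transition state than at the reactant end of the path. Of every 100 steps computed alike whose labelled atoms bear over 0.10 e less charge, signs aside, at the transition state, acetonitrile in the conductor-like model lowers the barrier in 30, leaves it about the same in 35 and raises it in 35: this step is one of the 30 with the lower barrier; in SMD acetonitrile lowers this step's barrier. B3LYP-D3(BJ)/def2-SVP puts this step's gas-phase barrier too low: on the same geometries ωB97M-V/def2-TZVP gives 27.8 kcal/mol.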